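Which bonds do you have to make and break to get across `C[C:9]#[N+:1][C-:5](c1ccc(Cl)cc1)[CH:7]=[CH2:3]>>C[C:9]1=[N:1][C:5](c2ccc(Cl)cc2)=[CH:7][CH2:3]1`? The step drawn here, read from left to right, is a 1,5-electrocyclisation of a C-vinyl nitrile ylide. You make one bond, C9-C3, and it joins the two ends of the chain. Do you break anything? No pair of atoms bonded on the left stands apart on the right. What you have on the left is an open chain with two formal charges. C9 carries a methyl group and is triply bonded to N1, which bears the formal plus charge. N1 is bonded to C5, which bears the formal minus charge. C5 also carries the para-chlorophenyl group and the vinyl group, whose inner carbon is C7 and whose methylene end is C3. What do you have on the right? You have a neutral five-membered ring of one nitrogen and four carbons. How do the multiple bonds change on the way there? C9-N1 drops to a double bond, C7-C3 drops to a single bond, and C5-C7 rises to a double bond. C3 is now a ring methylene, bonded to both C7 and C9.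

Reaction energies are differences between the reactant and the product, each at its lowest located minimum; both levels are run on one set of geometries, from B3LYP-D3(BJ)/def2-SVP; electronic energies in the gas phase are used throughout. This step's reaction energy is -48.5 kcal/mol at M06-2X/def2-TZVP and -52.4 kcal/mol at ωB97M-V/def2-TZVP: the reaction energy shifts by -3.9 kcal/mol. Among the 99 steps counted for this class, the same change of level shifts the reaction energy by -3.9 kcal/mol in the median, by -4.2 kcal/mol to -3.2 kcal/mol in eight of ten; this step, one of those counted, lies inside that span. For a further step of this class, its reaction energy at M06-2X/def2-TZVP less 3.9 kcal/mol stands for the one at ωB97M-V/def2-TZVP; the margin is 0.7 kcal/mol, as far as that span reaches from the median; that margin is on the change of level alone. Worked on this step, -48.5 kcal/mol less 3.9 kcal/mol makes -52.4 kcal/mol: the value at ωB97M-V/def2-TZVP, to the tenth.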